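`CS[C:2]1=[C:10](C)[C@H:4]2[O:9][C:11](=O)[C@:7]1(Cl)[CH:6]=[CH:8]2`

Chlorine sits on C7 and hydrogen on C4, the two bridgehead carbons in this step: `CS[C:2]1=[C:10](C)[C@H:4]2[O:9][C:11](=O)[C@:7]1(Cl)[CH:6]=[CH:8]2>>O=[C:11]=[O:9].CS[c:2]1[c:7](Cl)[cH:6][cH:8][cH:4][c:10]1C`. C7 is bonded to the carbonyl carbon C11 and C4 to the ring oxygen O9, so an ester bridge spans the two bridgeheads. C2, beside C7, carries a methylthio group. C10, beside C4, carries a methyl group. C2 and C10 share a double bond, and C6 and C8 share the other one. The bonds that break are C7-C11 and C4-O9, and the bridge leaves as carbon dioxide.

As drawn, from left to right, this step is a retro-Diels-Alder loss of carbon dioxide from the bicyclic adduct of a 2-pyrone and an alkyne.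

How high is the climb to the saddle point of this step? Which number does that question ask for, once zero-point energy, enthalpy and free energy come in? And where does the count start?

Take the bare number, with its convention laid out beforehand: unless something else is named, an energy here is an electronic energy at ωB97M-V/def2-TZVP on geometries from B3LYP-D3(BJ)/def2-SVP in the gas phase, and a barrier is counted from the reactant at its lowest located minimum. The calculation puts this step at a barrier in electronic energy above the reactant at its lowest located minimum at ωB97M-V/def2-TZVP//B3LYP-D3(BJ)/def2-SVP in the gas phase that comes to 20.5 kcal/mol.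

Now go through the kinds of energy one at a time. First in line comes a barrier in electronic energy with zero-point energy above the reactant at its lowest located minimum at ωB97M-V/def2-TZVP//B3LYP-D3(BJ)/def2-SVP in the gas phase that comes to 18.8 kcal/mol. Then comes a barrier in enthalpy above the reactant at its lowest located minimum at ωB97M-V/def2-TZVP//B3LYP-D3(BJ)/def2-SVP in the gas phase that comes to 19.0 kcal/mol. Free energy is the next stop, with a barrier in free energy (harmonic, 1 atm) above the reactant at its lowest located minimum at ωB97M-V/def2-TZVP//B3LYP-D3(BJ)/def2-SVP in the gas phase that comes to 18.5 kcal/mol. Treating the low modes differently brings a barrier in free energy (low modes after Grimme, 1 atm) above the reactant at its lowest located minimum at ωB97M-V/def2-TZVP//B3LYP-D3(BJ)/def2-SVP in the gas phase that comes to 18.5 kcal/mol.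

A standard state is the fixed pressure or concentration of each species to which a free energy is referred. A change of standard state brings a barrier in free energy (harmonic, 1 M) above the reactant at its lowest located minimum at ωB97M-V/def2-TZVP//B3LYP-D3(BJ)/def2-SVP in the gas phase that comes to 18.5 kcal/mol. With both changes in place, the calculation has a barrier in free energy (low modes after Grimme, 1 M) above the reactant at its lowest located minimum at ωB97M-V/def2-TZVP//B3LYP-D3(BJ)/def2-SVP in the gas phase that comes to 18.5 kcal/mol.

Taken as corrections to the bare barrier, going from electronic energy to electronic energy with zero-point energy at B3LYP-D3(BJ)/def2-SVP in the gas phase lowers the barrier, counted from the reactant at its lowest located minimum, by 1.7 kcal/mol. Likewise, going from electronic energy to free energy (harmonic, 1 M) at B3LYP-D3(BJ)/def2-SVP in the gas phase lowers the barrier, counted from the reactant at its lowest located minimum, by 2.0 kcal/mol.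

Where else can the count start? The path has a reactant end of its own, and beside the figures so far stands a barrier in electronic energy above the minimum at the reactant end of the path at ωB97M-V/def2-TZVP//B3LYP-D3(BJ)/def2-SVP in the gas phase that comes to 20.5 kcal/mol.

Where does the step lead? The step has a reaction energy of -47.9 kcal/mol in electronic energy between the minima at the two ends of the path at ωB97M-V/def2-TZVP//B3LYP-D3(BJ)/def2-SVP in the gas phase. The geometry calculation has a reaction energy of -53.3 kcal/mol in electronic energy between the minima at the two ends of the path at B3LYP-D3(BJ)/def2-SVP in the gas phase.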